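Faced with `[CH3:6][OH:3].C1CC([N:4]=[CH2:1])C1>>[CH2:6]=[O:3].C1CC([NH:4][CH3:1])C1`, the forecaster pictured a single cyclic arrangement running through O3, H3, N4, C1, H6 and C6. The step drawn here, read from left to right, is an uncatalysed transfer of two hydrogens from an alcohol to an imine. Partner A is `[CH3:6][OH:3]`, which bears O3, H3, C6 and H6, and partner B is `[CH2:1]=[N:4]C1CCC1`, which bears C1 and N4.

What must change can be read from the drawing. H3 sits on O3 and H6 on C6, and C1 and N4 are joined by the double bond that receives them. H6-C6 and O3-H3 break, and H6-C1 and H3-N4 form. C6-O3 rises to a double bond and C1-N4 drops to a single bond. The four-membered ring on N4 stands outside the bonds that change.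

How high should the barrier be? The forecaster reasoned that moving H6 between two carbons in a hydride-like shift would be intrinsically costly. It thought that the cyclic arrangement would also be squeezed into a compact geometry. The forecaster inferred its figure for the barrier from these two costs.

Where should the two hydrogens stand at the saddle point? The forecaster expected H3 to sit between O3 and N4, at a forming distance that it estimated. It expected H6 to stay well separated from C1, again at an estimated distance.

What look should the transition state have? The forecaster judged the reaction to be close to thermoneutral. With both hydrogens in transit, the transition state should be central.

Is there such a saddle point on the computed surface? The optimised transition state has a single imaginary frequency of 1070i cm-1, and the path runs in one stage.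

What does reaching that point cost the two partners? Energies are given in electronic energy at ωB97M-V/def2-TZVP//B3LYP-D3(BJ)/def2-SVP in the gas phase, unless something else is named, and a barrier is counted from the separated molecules. The 62.4 kcal/mol of electronic energy to distort partner A, the 9.0 kcal/mol of electronic energy to distort partner B and the electronic interaction energy of -53.7 kcal/mol between them add up to the barrier of 17.7 kcal/mol in electronic energy above the separated molecules at B3LYP-D3(BJ)/def2-SVP in the gas phase. The electronic distortion energy of partner B at B3LYP-D3(BJ)/def2-SVP in the gas phase, 9.0 kcal/mol, is smaller than that of partner A, 62.4 kcal/mol.

How high is the barrier itself? For that height the calculation gives a 29.3 kcal/mol barrier in electronic energy above the separated molecules at ωB97M-V/def2-TZVP//B3LYP-D3(BJ)/def2-SVP in the gas phase. The blind forecast of 40.0 kcal/mol for the barrier in electronic energy above the separated molecules at ωB97M-V/def2-TZVP//B3LYP-D3(BJ)/def2-SVP in the gas phase was 10.7 kcal/mol too high.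

Where do the hydrogens stand? Take H6 on its way to the imine carbon. The optimised structure has H6-C1 measuring 1.54 Å at the transition state. The forecast of 1.40 Å for H6-C1 was 0.14 Å too short.

Across at the nitrogen, the geometry shows H3-N4 measuring 1.14 Å. The forecast of 1.20 Å for H3-N4 was 0.06 Å too long, which counts as a hit.

The bonds that break complete the geometry. The one on carbon starts as H6-C6 measuring 1.11 Å at the reactant end of the path and reaches H6-C6 measuring 1.27 Å at the transition state. The one on oxygen starts as O3-H3 measuring 0.98 Å at the reactant end of the path and reaches O3-H3 measuring 1.38 Å at the transition state.

How far has the whole change gone? Charges are IAO charges and bond orders are Wiberg bond orders in the IAO basis, at B3LYP-D3(BJ)/def2-SVP. The two bonds between heavy atoms show a bond order of 1.30 for C6-O3 at the transition state and a bond order of 1.46 for C1-N4. For H6, H6-C1 has covered 34% of the way to its product bond order, and H6-C6 has covered 36% of the way to its product bond order. For H3, H3-N4 has covered 64% of the way to its product bond order, and O3-H3 has covered 65% of the way to its product bond order. The four forming and breaking bonds have made 50% of their change in bond order on average. The blind forecast that the transition state would be central holds: the saddle point is central.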